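How do I read this step from its structures, and what does its barrier tell me about a next step of the same kind?

Begin with what is drawn at the reacting atoms: `c1ccc([N+:8](=[CH2:3])[O-:2])cc1.N#C[C:6](C#N)=[CH2:4]>>N#C[C:6]1(C#N)[CH2:3][N:8](c2ccccc2)[O:2][CH2:4]1`.

As drawn, from left to right, this step is a 1,3-dipolar cycloaddition of a nitrone to an alkene.

On the left stands the nitrone. Its carbon C3 is a methylene end, carrying two hydrogens and a double bond to N8. N8 bears the phenyl group, a six-membered ring of carbons that stands unchanged on the two sides of the arrow, and N8 also bears O2. The drawing gives N8 a formal positive charge and O2 a formal negative charge. The reacting unit of this molecule therefore runs over three atoms: C3, N8 and O2.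

The two carbons of the alkene differ as drawn. C4 is a methylene end with two hydrogens. C6 carries two cyano groups and no hydrogen. Each cyano group is attached through its carbon, and its carbon-nitrogen triple bond stands unchanged on the two sides of the arrow.

Now pair up the ends. C3 of the nitrone meets C6, the carbon with the two cyano groups, and the new bond C3-C6 forms. O2 meets the methylene end of the alkene, and the new bond O2-C4 forms. Two bonds form in this step, and none is drawn as breaking. C3-N8 drops to a single bond, and C6-C4 drops to a single bond.

No atom of the product has a formal charge. The new five-membered ring holds one oxygen, one nitrogen and three carbons: C6 bears its two cyano groups between two methylene carbons, and N8 bears the phenyl group.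

Barriers from the complex of the two partners, in electronic energy, in the gas phase, on geometries optimised at B3LYP-D3(BJ)/def2-SVP.

The barriers here count from the complex to which the two molecules first bind: at M06-2X/def2-TZVP it lies 8.6 kcal/mol below them, and from them the barrier would read -2.2 kcal/mol, a negative number.

6.4 kcal/mol at M06-2X/def2-TZVP, 6.8 kcal/mol at ωB97M-V/def2-TZVP: this step's barrier moves by +0.4 kcal/mol between the two.

Among the 386 steps of its class computed alike the median move is -0.7 kcal/mol; between -1.1 kcal/mol and -0.1 kcal/mol lie eight of ten: this step lies over the upper end of that span.

In eight of ten or more of these steps the class's median, added to the barrier at M06-2X/def2-TZVP, gave the barrier at ωB97M-V/def2-TZVP to within 0.6 kcal/mol: on a next step of the class computed alike allow for that much.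

On this step itself 6.4 kcal/mol with the median added gives 5.7 kcal/mol, 1.1 kcal/mol from the 6.8 kcal/mol at ωB97M-V/def2-TZVP: outside that allowance; without the median added the miss is 0.4 kcal/mol; this step is itself among the 386 steps counted.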